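`C(C)(N1CCC(CC1)c1[n:1][c:8](-[c:6]2[cH:9]cc(c[c:7]2[F:2])F)[c:5]2c(n(c(=O)c[cH:3]2)-c2c(Cl)cccc2Cl)c1)(C)C`
`[cH:10]1cc(c[c:14]([c:12]1-[c:11]1[n:15]c([nH]c([c:16]1C#N)=O)SCc1cccc(C)c1)[F:13])F`

We begin at the bond that turns: C8-C6 in `C(C)(N1CCC(CC1)c1[n:1][c:8](-[c:6]2[cH:9]cc(c[c:7]2[F:2])F)[c:5]2c(n(c(=O)c[cH:3]2)-c2c(Cl)cccc2Cl)c1)(C)C`, molecule A, and C12-C11 in `[cH:10]1cc(c[c:14]([c:12]1-[c:11]1[n:15]c([nH]c([c:16]1C#N)=O)SCc1cccc(C)c1)[F:13])F`, molecule B. In each the step is the passage of two joined aromatic rings through one plane. At each axis we draw a benzene ring with two fluorines, one beside the axis and one opposite it, joined to a six-membered ring that has a ring nitrogen beside the axis. Structures and energies were taken from OrbMol v2 (a neural network potential). We start by listing the neighbours of each axis on the board. Of the four atoms beside the axis of molecule A, C5 belongs to a fused ring, N1 is bare, C7 bears a fluorine and C9 bears a hydrogen. Next to the axis of molecule B, C14 bears a fluorine, C10 bears a hydrogen, C16 bears a cyano group and N15 is bare. The bare nitrogen and the fluorine-bearing carbon appear in both lists, and the contrast at the moving part is the fused ring in one drawing against the cyano group in the other. These molecules differ in more than the groups beside the axis. Away from the axis, molecule A carries a piperidine ring with a tert-butyl group on its nitrogen, and its fused ring holds a carbonyl group and a dichlorophenyl group on nitrogen; molecule B carries a carbonyl group in its own ring and a sulfur atom linking that ring to a methylbenzyl group.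

As the benzene ring swings through, each of its edges sweeps past one edge of the partner ring, and we pair those edges first. In the flat form of molecule A C5 lines up with C9, and N1 with C7. In the first minimum the angle between the two ring planes of molecule A is about 60°, at the transition state 11°, in the second minimum about 65°. The torsion angle C5-C8-C6-C7 of molecule A measures 167° at the saddle. Where C5 of molecule A passes C9, H3···H9 closes to 1.65 Å in the transition structure, and on the edge where N1 of molecule A faces C7, the closest contact at the saddle point is N1···F2 at 2.52 Å. We then check the axis itself. In the first minimum C8-C6 of molecule A is 1.49 Å, at the saddle point 1.51 Å, in the second minimum 1.49 Å, and the angle C8-C6-C7 of molecule A is 121° at all three points.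

We repeat the same walk on the second drawing. At the saddle point C14 of molecule B faces N15 and C10 faces C16. In the first minimum the twist about C12-C11 of molecule B is about 50°, at the transition state 2°, in the second minimum about 55°. Where C14 of molecule B passes N15, F13···N15 closes to 2.55 Å at the saddle.

The potential mimics ωB97M-V/def2-TZVPD. With both geometries on the board, we turn to the energy profiles. Gas-phase electronic energy is meant, counted from the starting form. We place a saddle point 14.1 kcal/mol above the start for molecule A and we write a barrier of 7.0 kcal/mol for molecule B beside it. A single starting conformer stands behind each barrier. The end of molecule A lies at 0.1 kcal/mol against the start, which counts as level, and the step of molecule B ends 1.6 kcal/mol above its start. Each molecule has a single computed transition state here, and others may exist. We set the two profiles side by side and write the last line under them. From molecule B to molecule A the barrier goes up by 7.1 kcal/mol.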